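`[N-:8]=[N+:9]=[O:1].CCO[CH:5]=[C:2](C)C>>CCO[C@H:5]1[O:1][N:9]=[N:8][C:2]1(C)C`

`[N-:8]=[N+:9]=[O:1].COC(OC)[CH:5]=[C:2](C)C>>COC(OC)[C@H:5]1[O:1][N:9]=[N:8][C:2]1(C)C`

Read from left to right, both reactions drawn here are of one class: each is a 1,3-dipolar cycloaddition of nitrous oxide to an alkene.

The single change: the group on C5 is an ethoxy group in the ethoxy member and a dimethoxymethyl group in the dimethoxymethyl member. In the ethoxy member C5 carries the oxygen of that group; in the dimethoxymethyl member it carries a carbon holding two methoxy groups and one hydrogen. C5 is a reacting atom: it gains a bond, and the changed group sits right on it.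

Everything else is common to both. Nitrous oxide is a chain of three atoms with N9 in the centre, N8 at one end and O1 at the other, drawn with a negative charge on N8 and a positive charge on N9. In the alkene, C5 is double-bonded to C2; C2 holds two methyl groups, and C5 holds one hydrogen beside the changed group.

O1-C5 forms and N8-C2 forms, two new bonds. No bond breaks outright. O1-N9 drops to a single bond. C5-C2 drops to a single bond.

Each product is a ring of five atoms, running C5, O1, N9, N8, C2 and back to C5, with a double bond between N8 and N9 and no formal charges. C2 keeps its two methyl groups, and C5 keeps its hydrogen and the changed group.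

Electronic energy and the gas phase hold for every barrier here; two barriers that lie 1.0 kcal/mol or less apart count as too close to call; for either member a barrier is the height above the separated molecules; no structure is optimised anew for either level: the geometries are those of B3LYP-D3(BJ)/def2-SVP.

At B3LYP-D3(BJ)/def2-SVP the barrier is 19.8 kcal/mol for the ethoxy member and 23.2 kcal/mol for the dimethoxymethyl member, a gap of 3.4 kcal/mol with the ethoxy member as the lower.

At ωB97M-V/def2-TZVP one finds a barrier of 25.8 kcal/mol for the ethoxy member and of 28.5 kcal/mol for the dimethoxymethyl member; the ethoxy member's is the lower by 2.7 kcal/mol.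

The barriers move by +6.0 kcal/mol for the ethoxy member and by +5.3 kcal/mol for the dimethoxymethyl member between B3LYP-D3(BJ)/def2-SVP and ωB97M-V/def2-TZVP; the gap between the two, counted as the dimethoxymethyl member's barrier less the ethoxy member's, changes from +3.4 kcal/mol to +2.7 kcal/mol, by 0.7 kcal/mol.

Across 107 counted pairs of 124 reactions in this class, a barrier's move has a median size of 5.3 kcal/mol, a gap's move one of 0.4 kcal/mol, and eight of ten gaps move by no more than 1.1 kcal/mol; where the gap is called at B3LYP-D3(BJ)/def2-SVP, in 56 pairs, the order holds at ωB97M-V/def2-TZVP in 44, turns in none and is too close to call in 12; this pair is among those counted.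

As for a further pair of this class, take the gap at B3LYP-D3(BJ)/def2-SVP as the estimate of the gap at ωB97M-V/def2-TZVP, usually to within 1.1 kcal/mol; a single barrier is another matter: its median move, 5.3 kcal/mol, is at least twice the gap's, 0.4 kcal/mol; none of these numbers says how accurate either level is.

With 0.7 kcal/mol, the move of this pair's gap lies within the 1.1 kcal/mol that eight of ten keep; the pair's order holds: the ethoxy member has the lower barrier at B3LYP-D3(BJ)/def2-SVP and at ωB97M-V/def2-TZVP.

How often such an estimate holds was counted on some computed cases of the class; for further cases it may hold less often.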